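Which bonds change along the path of `C[N:3]=[C:2]=[N:7]C.Fc1c(F)c(F)c([C:5](=[O:1])[OH:4])c(F)c1F>>C[NH:3]/[C:2](=[N:7]/C)[O:1][C:5](c1c(F)c(F)c(F)c(F)c1F)=[O:4]`, in what sequence, and how high is the barrier?

The structures as drawn give the starting point. In the carbodiimide `C[N:3]=[C:2]=[N:7]C` the central carbon C2 sits between N3 and N7, and each of these nitrogens carries a methyl group. In the acid `[O:1]=[C:5]([OH:4])c1c(F)c(F)c(F)c(F)c1F` the carbon C5 carries the pentafluorophenyl ring, the double-bonded oxygen O1 and the oxygen O4, which holds H4. As drawn, from left to right, this step is an addition of a carboxylic acid to a carbodiimide over a ring of six, giving the O-acylisourea. Two bonds form, N3-H4 and C2-O1, and one breaks, O4-H4. On the right of the arrow C2 stands double-bonded to N7 and single-bonded to N3 and O1. C5 there holds O4 as its double-bonded oxygen and O1 as its single-bonded one.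

The forecaster reasoned that the pentafluorophenyl ring would pull on the acid and loosen H4 early. It reasoned that the same ring would weaken O1 as a nucleophile, and that C2-O1 should form behind the transfer of H4 from O4 to N3. The forecaster pictured the addition as a single stage through one saddle point. The transition state should lie roughly midway between the complex and the product. The forecaster reasoned that the strong acid would lower the cost of the attack on C2, and it guessed a barrier above the complex from that.

Energies are given in electronic energy at B3LYP-D3(BJ)/def2-SVP in the gas phase, unless something else is named, and a barrier is counted from the complex of the two partners. Bond orders are Wiberg bond orders in the IAO basis.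

Where does the transition state lie? The transition state comes at 32% of the stretch of the path in which the bonds change. The atoms to watch there are N3, H4, O4, C2 and O1. 32% into the stretch of the path in which the bonds change, the electronic energy at B3LYP-D3(BJ)/def2-SVP in the gas phase stands at 12.8 kcal/mol above the complex of the two partners; N3-H4 is 1.11 Å long (bond order 0.62), C2-O1 is 2.15 Å long (0.19), O4-H4 is 1.44 Å long (0.24).

How high is the climb to this saddle point? One computed value is a barrier of 13.7 kcal/mol in electronic energy above the complex of the two partners at ωB97M-V/def2-TZVP//B3LYP-D3(BJ)/def2-SVP in the gas phase. The path's own value comes out as a barrier of 12.8 kcal/mol in electronic energy above the complex of the two partners at B3LYP-D3(BJ)/def2-SVP in the gas phase. The blind forecast of 14.0 kcal/mol for the barrier in electronic energy above the complex of the two partners at B3LYP-D3(BJ)/def2-SVP in the gas phase was 1.2 kcal/mol too high, which counts as a hit.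

The blind forecast that the transition state would be central holds: judged by how far the bond changes have come at the transition state, 52% on average (under 40% early, over 60% late), the transition state is central; the per cent of the stretch says where it lies on the way, which is another measure.

Do these bonds change together or one after the other? Along the path O4-H4 and N3-H4 change together, and along the path C2-O1 lags behind N3-H4. The blind forecast that O4-H4 would change before C2-O1 along the path holds: along the path O4-H4 changes before C2-O1.

The forecast that the path would run in one stage does not hold: the path runs in two stages through a single transition state, with no minimum between them.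

Then the same three bonds, N3-H4, C2-O1 and O4-H4, are read once more. 75% into the stretch of the path in which the bonds change, the electronic energy at B3LYP-D3(BJ)/def2-SVP in the gas phase stands at 5.8 kcal/mol above the complex of the two partners; N3-H4 is 1.02 Å long (bond order 0.79), C2-O1 is 1.62 Å long (0.68), O4-H4 is 1.70 Å long (0.09).

At 75% of that stretch the path is not yet at its end: the energy there lies 11.2 kcal/mol above the minimum at the product end of the path. The calculation gives a reaction energy of -5.4 kcal/mol in electronic energy between the minima at the two ends of the path at B3LYP-D3(BJ)/def2-SVP in the gas phase.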